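`Fc1ccccc1[C:2]#[N+:3][S-:9].CC(C)(C)[C:5]#[CH:1]>>CC(C)(C)[c:5]1[c:2](-c2ccccc2F)[n:3][s:9][cH:1]1`

`C[C:2]#[N+:3][S-:9].CC(C)(C)[C:5]#[CH:1]>>CC(C)(C)[c:5]1[c:2](C)[n:3][s:9][cH:1]1`

One class holds both reactions shown: taken from left to right as drawn, either one is a 1,3-dipolar cycloaddition of a nitrile sulfide to an alkyne.

The 2-fluorophenyl member and the methyl member differ in one group: a 2-fluorophenyl ring in the one stands where a methyl group stands in the other. The left-hand side of each reaction holds two molecules. One is the nitrile sulfide, the chain C2, N3, S9, with a triple bond between C2 and N3, a formal positive charge on N3 and a formal negative charge on S9. The other is the same alkyne in both members, with its triple bond between C5 and C1, a tert-butyl group on C5 and a hydrogen on C1. The right-hand side of each reaction is a single molecule, an isothiazole: a five-membered ring of C1, C5, C2, N3 and S9, with the formal charges gone. Two new bonds make that ring, C2-C5 and S9-C1, and they tie the two ends of the chain to the two ends of the alkyne. Both triple bonds are gone, and C2-N3 and C5-C1 are now bonds of the ring. The changed group sits directly on C2, an atom whose bonds change, on both sides of the reaction. In the product, C2 is the ring carbon between N3 and C5. In the 2-fluorophenyl member the fluorine sits further off, on the phenyl carbon next to the one attached to C2.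

The four reaction energies are electronic energies, computed at B3LYP-D3(BJ)/def2-SVP; either member's reaction energy is a difference between the separate, relaxed molecules of the two sides: right-hand side less left-hand side; which member has the lower, that is the more negative, reaction energy is said only for differences above 1.0 kcal/mol; the same structures, those optimised in the gas phase, are used in both media.

In the gas phase, -75.0 kcal/mol is computed as the reaction energy of the 2-fluorophenyl member, -76.7 kcal/mol as that of the methyl member; the difference comes to 1.7 kcal/mol, and the lower value belongs to the methyl member.

In a conductor-like polarizable continuum model of acetonitrile the reaction energy of the 2-fluorophenyl member is -72.4 kcal/mol and that of the methyl member -71.3 kcal/mol: a difference of 1.1 kcal/mol, and the 2-fluorophenyl member lies lower.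

The difference, the methyl member's reaction energy less the 2-fluorophenyl member's, is itself a reaction energy: that of a formal exchange, the methyl member's reaction run forwards and the 2-fluorophenyl member's run backwards.

On going from the gas phase to the conductor-like model of acetonitrile the reaction energy of the 2-fluorophenyl member shifts by +2.6 kcal/mol, the one of the methyl member by +5.4 kcal/mol; the difference was -1.7 kcal/mol and becomes +1.1 kcal/mol: a change of 2.8 kcal/mol.

From 325 reactions of this class 434 pairs were formed and counted: a reaction energy shifts by 3.4 kcal/mol in the median, a difference by 0.4 kcal/mol (sizes only); eight in ten differences change by 0.9 kcal/mol at most; of 229 pairs with a lower member in the gas phase, that member is still the lower in the conductor-like model of acetonitrile in 196, the other one in 6, and the call is too close in 27; the pairs counted for the class include this pair.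

For a pair of the class that was not counted, the difference in the gas phase is kept as the estimate in the conductor-like model of acetonitrile, with 0.9 kcal/mol either way covering eight cases out of ten; the ranking is kept in 196 of 229 ranked pairs; single reaction energies are shifted at least twice as much, 3.4 kcal/mol against 0.4 kcal/mol in the median; the accuracy of the continuum model is not what these counts test.

This pair's own difference changes by 2.8 kcal/mol between the two settings, outside the rule's 0.9 kcal/mol; in the gas phase the lower reaction energy belongs to the methyl member, in the conductor-like model of acetonitrile to the 2-fluorophenyl member.

How often such an estimate holds was counted on some computed cases of the class; for further cases it may hold less often.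

On the same geometries the more reliable ωB97M-V/def2-TZVP gives gas-phase reaction energies of -82.9 kcal/mol for the 2-fluorophenyl member and -81.8 kcal/mol for the methyl member. By those values the 2-fluorophenyl member has the lower reaction energy, the reverse of the order found above.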